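To get from left to right in `O=[C:9]([N:2]=[N+:4]=[N-:7])[CH2:5]C1OCCO1>>[N:7]#[N:4].O=[C:9]=[N:2][CH2:5]C1OCCO1`, you have to make one bond, C5-N2, and break two, C5-C9 and N2-N4. As drawn, from left to right, this step is a Curtius rearrangement.

What do you have on the left? One molecule, an acyl azide. C9 is its carbonyl carbon, and it has three neighbours: the carbonyl oxygen, N2 and C5. N2, N4 and N7 form a straight run of three nitrogens, with N2 attached to C9. As drawn, N2 is double-bonded to N4, and N4 is double-bonded to N7. N4 carries a formal positive charge and N7 a formal negative charge.

And what sits at C5? It is a methylene carbon with two hydrogens. One side of it is bonded to C9, and the other to a carbon of a five-membered ring. That ring holds two oxygens and three carbons, and the ring carbon attached to C5 stands between the two oxygens. None of the ring atoms carries a label, and every ring bond stands on both sides as drawn.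

Now follow the reacting atoms. C5 is attached to C9 on the left and to N2 on the right. C9-N2 rises to a double bond. N4 and N7 end up as a molecule of their own, dinitrogen, and N4-N7 rises to a triple bond. Where does that leave the other product? It is an isocyanate: C9 now has two neighbours, its oxygen and N2, and N2 bears C5, which still carries the ring. Both formal charges are gone.

Electronic energies in the gas phase, barriers from the reactant at its lowest located minimum; both levels on geometries from B3LYP-D3(BJ)/def2-SVP. This step's barrier reads 36.2 kcal/mol at B3LYP/def2-SVP and 36.8 kcal/mol at B3LYP-D3(BJ)/def2-SVP, a move by +0.6 kcal/mol. For that change the class's median is +0.3 kcal/mol over 211 steps computed alike; eight of ten lie between -0.2 kcal/mol and +0.6 kcal/mol; this step lies at the upper edge of that span. A small median move, +0.3 kcal/mol: what counts on a next step of this class computed alike is the allowance, 0.5 kcal/mol around the barrier at B3LYP/def2-SVP with the median added: it held in eight of ten or more of these steps. This step's own sum, 36.5 kcal/mol, misses its barrier at B3LYP-D3(BJ)/def2-SVP by 0.3 kcal/mol: within the allowance; without the median added the miss is 0.6 kcal/mol; this step is itself among the 211 steps counted. B3LYP-D3(BJ)/def2-SVP puts this step's barrier too high: on the same geometries ωB97M-V/def2-TZVP gives 27.7 kcal/mol.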